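At the reactant end of the path stand the alkyne `Fc1cc(F)cc(C[C:5]#[CH:3])c1` and the boron compound `C[B:4](Cl)[Cl:1]`, and the structure drawn on the other side of the step is `C[B:4](Cl)/[C:5](Cc1cc(F)cc(F)c1)=[CH:3]\[Cl:1]`. In the alkyne, C3 bears one hydrogen, while C5 bears a methylene group leading to a benzene ring with fluorines at both positions meta to that group. B4 bears a methyl group and two chlorines, one of which is Cl1. C5 and C3 are the two alkyne carbons, and B4 is the one boron atom in the system.

As drawn, from left to right, this step is a haloboration of an alkyne, boron and the halogen adding to one side over four centres.

Reading the two sides against each other, C5-B4 is a new bond, C3-Cl1 is a new bond and B4-Cl1 is lost. The link between C5 and C3, triple on the left, is drawn double on the right, with boron on C5 and chlorine on C3. B4 keeps its methyl group and its second chlorine, C3 keeps its hydrogen, and no bond of the ring changes. The methylene group stays attached to C5 on both sides of the drawing. What the drawing leaves open is how these changes are spaced along the path and what they cost.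

Here the level is B3LYP-D3(BJ)/def2-SVP in the gas phase, energies are told in electronic energy and a barrier is measured from the complex of the two partners, save where something else is named. By bond order is meant the Wiberg bond order in the IAO basis.

In the computed path, the atoms to watch are B4, C5, C3 and Cl1: once 2% of the stretch of the path in which the bonds change lies behind, the electronic energy at B3LYP-D3(BJ)/def2-SVP in the gas phase has come to 8.6 kcal/mol above the complex of the two partners; C5-B4 measures 2.51 Å (bond order 0.09), C3-Cl1 measures 2.85 Å (0.01), B4-Cl1 measures 1.79 Å (1.10).

Do the bonds change together or one after the other? Along the path C5-B4 changes before C3-Cl1. Along the path the bonds change in one stage. As for Cl1, along the path C3-Cl1 and B4-Cl1 change together. Bond by bond, C5-B4 has made half of its change by 32% of the stretch of the path in which the bonds change, C3-Cl1 has made half of its change by 51% of that stretch, and B4-Cl1 has made half of its change by 54% of that stretch.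

Where does the transition state lie? The transition state comes at 40% of that stretch. How high does it stand? The calculation gives a 23.2 kcal/mol barrier above the complex of the two partners, in electronic energy at B3LYP-D3(BJ)/def2-SVP in the gas phase. Beside it stands a 25.4 kcal/mol barrier above the complex of the two partners, in electronic energy at ωB97M-V/def2-TZVP//B3LYP-D3(BJ)/def2-SVP in the gas phase.

How does C5-B4 stand against the other two bonds at that point? C5-B4 is further along than C3-Cl1 at the transition state, and at the transition state, C5-B4 is further along than B4-Cl1. And the transition state as a whole, how far has it come? The three forming and breaking bonds have made 42% of their change in bond order at the transition state, on average: by that measure (under 40% early, over 60% late) it is central; where it lies on the way, in per cent of the stretch, is another measure.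

At the transition state, the atoms to look at are again B4, C5, C3 and Cl1: once 40% of the stretch of the path in which the bonds change lies behind, the electronic energy at B3LYP-D3(BJ)/def2-SVP in the gas phase has come to 23.2 kcal/mol above the complex of the two partners; C5-B4 measures 1.73 Å (bond order 0.62), C3-Cl1 measures 2.42 Å (0.26), B4-Cl1 measures 1.97 Å (0.77).

The point at 40% of that stretch is not the path's end: its energy stands 32.8 kcal/mol above the minimum at the product end of the path. Overall the step has a reaction energy of -9.6 kcal/mol between the minima at the two ends of the path, in electronic energy at B3LYP-D3(BJ)/def2-SVP in the gas phase.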